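Question: how does the rearrangement `C[C:6](O[O:5][CH:8](C)C)=[O:4]>>C[C:6]1([O:4][CH:8](C)C)O[O:5]1` run, how high is its barrier, and what does its transition state look like?

The forecaster thought, on seeing the structures, of an isopropyl group that would wander from one oxygen to another while a small ring closes. What the drawing shows is this. In `C[C:6](=[O:4])O[O:5][CH:8](C)C` the carbon C8 is bonded to the peroxide oxygen O5, and C6 carries the carbonyl oxygen O4. In `C[CH:8](C)[O:4][C:6]1(C)O[O:5]1` C8 is bonded to O4, and O5 is bonded to C6, so that C6, O5 and the other peroxide oxygen make a ring of three atoms. C6-O5 forms, C8-O4 forms, C8-O5 breaks, and C6-O4 drops to a single bond. The oxygen-oxygen bond stands in both structures.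

The forecaster reasoned that such a step should be costly. It reasoned that a strong carbonyl bond would be spent and that the kept oxygen-oxygen bond would release nothing in return. The forecaster argued that the two methyl groups on C8 should steady a partly cationic migrating carbon, and that the methyl group on C6 should help likewise. The barrier was therefore expected to be softened somewhat by these groups. For the geometry, the forecaster pictured C6-O5 as still on its way from a nonbonded separation to a ring bond. It expected C8-O5 to be stretched but not severed. The forecaster judged that all the bonds would be partly made and partly unmade, and that the transition state should therefore be central.

Now the calculation, beginning with the geometry. At the saddle point the reacting atoms C6, O4, C8 and O5 form a ring of four atoms. The new ring bond comes out as C6-O5 measuring 1.49 Å at the transition state, on its way to C6-O5 measuring 1.39 Å at the product end of the path. The blind forecast of 1.80 Å for C6-O5 at the transition state is 0.31 Å longer than the calculated value. The bond that the isopropyl carbon gives up starts as C8-O5 measuring 1.44 Å at the reactant end of the path, and the optimised saddle point has C8-O5 measuring 2.30 Å at the transition state. On this distance, the forecast of 2.00 Å for C8-O5 is 0.30 Å shorter than the calculated value. On the other side of the migrating carbon, C8-O4 at the transition state, 2.35 Å, is longer than C8-O5, 2.30 Å.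

How far have the bonds come? For what follows, the charges are IAO charges and the bond orders are of Wiberg's kind, in the IAO basis, at B3LYP-D3(BJ)/def2-SVP. By that count C6-O5 has made 77% of its change in bond order at the transition state, and C8-O5 has made 72% of its change in bond order. For the third bond, C8-O4 has made 24% of its change in bond order. The three forming and breaking bonds have made 58% of their change in bond order on average. As to where the saddle point lies on the path, the blind forecast that the transition state would be central holds: the transition state is central.

How high is the climb? By convention, the level is ωB97M-V/def2-TZVP//B3LYP-D3(BJ)/def2-SVP in the gas phase and the energies are given in electronic energy, unless something else is named; a barrier is counted from the minimum at the reactant end of the path. The product end lies at a 16.7 kcal/mol reaction energy in electronic energy between the minima at the two ends of the path at ωB97M-V/def2-TZVP//B3LYP-D3(BJ)/def2-SVP in the gas phase. Across the three methods, the barrier in electronic energy above the minimum at the reactant end of the path in the gas phase, always with the saddle point and the minima on both sides as optimised at B3LYP-D3(BJ)/def2-SVP, comes to 78.0 kcal/mol at B3LYP-D3(BJ)/def2-SVP, 82.6 kcal/mol at M06-2X/def2-TZVP and 79.3 kcal/mol at ωB97M-V/def2-TZVP. The blind forecast of 48.0 kcal/mol for the barrier in electronic energy above the minimum at the reactant end of the path at ωB97M-V/def2-TZVP//B3LYP-D3(BJ)/def2-SVP in the gas phase lies 31.3 kcal/mol under the calculated value.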